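`COC(=O)[C:9](C#N)=[N+:6]=[N-:1].C[C:2]#[C:5]CO`

Notes to self on this step. The diazo carbon C9 carries a methyl ester group and a cyano group, and its chain runs on to N6, with the formal plus charge, and N1, the end nitrogen, with the formal minus charge. The alkyne carbons C2 and C5 carry a methyl group and a hydroxymethyl group respectively. As drawn: `COC(=O)[C:9](C#N)=[N+:6]=[N-:1].C[C:2]#[C:5]CO>>COC(=O)[C@:9]1(C#N)[N:6]=[N:1][C:5](CO)=[C:2]1C`. The step drawn here, read from left to right, is a 1,3-dipolar cycloaddition of a diazo compound to an alkyne.

Two bonds form: C9-C2, joining the diazo carbon to the alkyne carbon with the methyl group, and N1-C5, joining the end nitrogen to the alkyne carbon with the hydroxymethyl group. C9-N6 drops to a single bond. C2-C5 drops to a double bond. The product has a ring of five atoms, C9, N6, N1, C5 and C2, with a double bond between N6 and N1. The formal charges on N6 and N1 are absent from the product. C9 now bears four different groups, namely the ester, the cyano group, N6 and C2, and the product is drawn as one enantiomer.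

The geometries are those optimised in the gas phase, and a solvent model enters by single-point energies on them; every barrier is taken from the separated molecules; every barrier here is an electronic energy at B3LYP-D3(BJ)/def2-SVP. For this step the calculation gives a barrier of 14.7 kcal/mol in the gas phase and of 16.7 kcal/mol in a conductor-like polarizable continuum model of toluene; that makes a shift of +2.0 kcal/mol. Among the steps counted for the class, 739 in all, this change of medium moves the barrier by +1.0 kcal/mol in the median; +0.1 kcal/mol to +1.7 kcal/mol covers eight of ten steps; this step, itself counted, lies above that span. For a further step that belongs to this class, the barrier in the gas phase plus 1.0 kcal/mol serves as the estimate of the one in the conductor-like model of toluene; the margin on that is 0.9 kcal/mol (so far does the span reach from its median); that margin is on the change of medium alone; more than half of the median shift is margin here (0.9 kcal/mol of 1.0 kcal/mol): the direction carries to a further step, the size much less so. On the present step 14.7 kcal/mol plus 1.0 kcal/mol comes out at 15.7 kcal/mol; computed in the conductor-like model of toluene, the barrier is 16.7 kcal/mol, so that 1.0 kcal/mol lies between the two, outside the margin; the barrier in the gas phase, left as it is, lies 2.0 kcal/mol from the value computed in the conductor-like model of toluene.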